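In `CC(=O)O/[CH:7]=[CH:3]\[O:1][CH2:6][CH:5]=[CH2:2]>>CC(=O)O[C@H:7]([CH2:2][CH:5]=[CH2:6])[CH:3]=[O:1]`, one bond has to be made, C7-C2, and one has to be broken, O1-C6. Read from the drawing, the reactant is an ether: O1 links a vinyl unit, C3 and C7, to an allyl unit, C6, C5 and C2. The vinyl unit carries an acetoxy group on its outer carbon, C7, and the double bond C7-C3 is drawn with that acetoxy group and O1 on the same side. Walk along the chain and the atoms come as C7, C3, O1, C6, C5, C2: six atoms in a row, with a double bond at each end and O1-C6 in the middle. C7 and C2 are the two ends of that row, so the new bond joins the ends of the chain. This is a Claisen rearrangement.

Now redraw the electrons. The reactant has two carbon-carbon double bonds in the chain; the product has one, plus a new carbon-oxygen double bond. The ether oxygen ends up as the aldehyde oxygen, with C3 as the aldehyde carbon. The allyl unit has moved from O1 to C7 and arrives joined by its other end: C6, bonded to oxygen in the reactant, is the terminal alkene carbon in the product, and C2 is the methylene carbon bonded to C7. C7 then carries four different groups: a hydrogen, the acetoxy group, the aldehyde carbon C3 and the allyl chain through C2. The acetoxy group keeps all its bonds through the step, and no atom outside the chain changes a bond. In the calculation, the saddle point has C7, C3, O1, C6, C5 and C2 as a ring of six atoms, in a chair shape.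

No structure was relaxed in a solvent: each number there rests on single points at the gas-phase geometries and is set against the gas phase; energies are electronic, at B3LYP-D3(BJ)/def2-SVP, the barrier counted from the minimum at the reactant end of the path; 0.5 kcal/mol or less counts as about the same. The calculation gives the rearrangement a barrier of 24.0 kcal/mol in the gas phase. In acetonitrile the conductor-like model lowers the barrier by 0.8 kcal/mol and SMD lowers it by 0.9 kcal/mol. In toluene the conductor-like model lowers the barrier by 0.4 kcal/mol and SMD lowers it by 0.6 kcal/mol: the first counts as about the same as in the gas phase. Acetonitrile and toluene leave the barrier about where the other does, 0.4 kcal/mol apart, both in the conductor-like model. The charges are IAO charges. The labelled atoms are the six atoms of the chain as drawn, the ether oxygen O1, the vinyl carbons C3 and C7 and the allyl carbons C6, C5 and C2: at them C7-C2 forms, O1-C6 breaks, C3-O1 rises to a double bond, C6-C5 rises to a double bond, C7-C3 drops to a single bond and C5-C2 drops to a single bond. Signs aside, the labelled atoms bear 0.23 e more charge at the transition state than at the reactant end of the path. In every 100 steps computed alike whose labelled atoms bear over 0.10 e more charge, signs aside, at the transition state, acetonitrile in the conductor-like model lowers the barrier in 64, raises it in 16 and leaves it about the same in 20: this step belongs to the 64 with the lower barrier; in SMD acetonitrile lowers this step's barrier.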